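What has to happen to the bonds in `O=[S:2]1(=O)[CH2:5][CH:1]=[C:4](c2ccco2)[CH2:3]1>>O=[S:2]=O.c1coc([C:4]([CH:1]=[CH2:5])=[CH2:3])c1`, and how high is the barrier to it?

Begin with the bonds that must go: C5-S2 and C3-S2 break. No bond forms between atoms that were apart in the drawing, so the remaining work is a reshuffling along the carbon chain. C5-C1 rises to a double bond. C4-C3 rises to a double bond. C1-C4 drops to a single bond.

Now read the reactant atom by atom. The ring as drawn has five atoms: S2, C5, C1, C4 and C3. S2 carries two oxygen atoms, each drawn with a double bond, and both stay on it. C5 and C3 are methylene groups, each tied to S2. C1 carries one hydrogen, C4 carries the furan ring, and the ring's carbon-carbon double bond lies between these two atoms.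

Follow the electrons with arrows on the drawing. The pair of C5-S2 moves in between C5 and C1, the pair of the old double bond moves over to lie between C4 and C3, and the pair of C3-S2 stays on S2 as a lone pair. Three pairs shift in this drawing, and one molecule becomes two.

Look at what comes out. S2 leaves with its two oxygen atoms as sulfur dioxide. The four carbons stay joined as the chain C3, C4, C1, C5, a diene with a methylene group at each end. The two ends are different as drawn: C3 is bonded to C4, which bears the furan ring, and C5 is bonded to C1, which bears hydrogen. The furan ring is drawn the same on both sides of the arrow, and so is its link to C4.

Each number in a solvent rests on single points at the gas-phase geometries, in electronic energy at B3LYP-D3(BJ)/def2-SVP, and is set against the gas phase; the barrier is counted from the minimum at the reactant end of the path; up to 0.5 kcal/mol counts as about the same.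

The calculation gives this loss of sulfur dioxide a barrier of 19.4 kcal/mol in the gas phase.

For acetonitrile, the conductor-like model raises the barrier by 0.3 kcal/mol; SMD raises it by 0.5 kcal/mol: both count as about the same as in the gas phase.

For toluene, the conductor-like model raises the barrier by 0.3 kcal/mol; SMD raises it by 0.5 kcal/mol: both count as about the same as in the gas phase.

Acetonitrile and toluene leave the barrier about where the other does, 0.0 kcal/mol apart, both in the conductor-like model.

Charges are IAO charges.

The labelled atoms as drawn are S2 and the ring carbons C5, C1, C4 and C3; at them C5-S2 and C3-S2 break, C5-C1 and C4-C3 each rise to a double bond, and C1-C4 drops to a single bond.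

The labelled atoms bear 0.61 e less charge, whatever its sign, at the transition state than at the reactant end of the path.

Of every 100 steps computed alike whose labelled atoms bear over 0.10 e less charge, signs aside, at the transition state, acetonitrile in the conductor-like model lowers the barrier in 31, leaves it about the same in 37 and raises it in 32: this step is one of the 37 with about the same barrier; in SMD acetonitrile leaves this step's barrier about the same. B3LYP-D3(BJ)/def2-SVP puts this step's gas-phase barrier too low: on the same geometries ωB97M-V/def2-TZVP gives 34.3 kcal/mol.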